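`C=CC[N+:4](=[CH2:7])[O-:8].C[C:6](C=O)=[CH2:5]`

Let us start with the ring in which everything happens: at the saddle point the reacting atoms N4, C7, C5, C6 and O8 form a ring of five atoms, and the approach is exo with the aldehyde partner s-cis. On the board we have `C=CC[N+:4](=[CH2:7])[O-:8]`, where N4 carries the positive charge, O8 the negative one, and C7 is the methylene end doubly bonded to N4. Beside it stands `C[C:6](C=O)=[CH2:5]`, whose methylene end is C5 and whose inner alkene carbon C6 bears both the methyl group and the aldehyde group.

What has to happen is read directly from the drawings. C7-C5 forms and O8-C6 forms, so the oxygen goes to the substituted carbon. C7-N4 drops to a single bond, and C5-C6 drops to a single bond as well. The formal charges on N4 and O8 are gone in the product `C=CC[N:4]1[CH2:7][CH2:5][C@@:6](C)(C=O)[O:8]1`, a saturated ring in which C6 has become a stereocentre carrying oxygen, methyl and aldehyde. The allyl group on N4 takes no part.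

Now the questions we want to put. How high is the saddle point above the two separate molecules? And how does that number depend on the level at which we evaluate it? Let us write our convention on the board: barriers are counted from the separated molecules; unless something else is named they are given in electronic energy, in the gas phase, at B3LYP-D3(BJ)/def2-SVP. The saddle point and the minima on both sides were optimised there, and every other level is a single point on those structures.

For the geometry's own level the calculation finds a barrier of 3.3 kcal/mol in electronic energy above the separated molecules at B3LYP-D3(BJ)/def2-SVP in the gas phase. The same level gives a reaction energy in electronic energy between the separate, relaxed molecules of the two sides at B3LYP-D3(BJ)/def2-SVP in the gas phase that comes to -29.4 kcal/mol.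

We keep the name of the functional and take the other basis set next, where we get a barrier of 3.0 kcal/mol in electronic energy above the separated molecules at B3LYP-D3(BJ)/6-31G(d)//B3LYP-D3(BJ)/def2-SVP in the gas phase. As for the shift, set against B3LYP-D3(BJ)/def2-SVP, B3LYP-D3(BJ)/6-31G(d)//B3LYP-D3(BJ)/def2-SVP moves the barrier, counted from the separated molecules, by 0.4 kcal/mol, which counts as about the same, both in electronic energy in the gas phase. The two sides are then separated by a reaction energy in electronic energy between the separate, relaxed molecules of the two sides at B3LYP-D3(BJ)/6-31G(d)//B3LYP-D3(BJ)/def2-SVP in the gas phase that comes to -31.3 kcal/mol.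

Next on the board comes the level with the triple-zeta basis, which yields a barrier of 6.8 kcal/mol in electronic energy above the separated molecules at PBE0-D3(BJ)/def2-TZVP//B3LYP-D3(BJ)/def2-SVP in the gas phase. Here set against B3LYP-D3(BJ)/def2-SVP, PBE0-D3(BJ)/def2-TZVP//B3LYP-D3(BJ)/def2-SVP raises the barrier, counted from the separated molecules, by 3.5 kcal/mol, both in electronic energy in the gas phase. Its companion number is a reaction energy in electronic energy between the separate, relaxed molecules of the two sides at PBE0-D3(BJ)/def2-TZVP//B3LYP-D3(BJ)/def2-SVP in the gas phase that comes to -31.2 kcal/mol.

The remaining level has a barrier of 9.0 kcal/mol in electronic energy above the separated molecules at ωB97X-D/6-311+G(d,p)//B3LYP-D3(BJ)/def2-SVP in the gas phase. It comes with a reaction energy in electronic energy between the separate, relaxed molecules of the two sides at ωB97X-D/6-311+G(d,p)//B3LYP-D3(BJ)/def2-SVP in the gas phase that comes to -31.4 kcal/mol. And for the shift we write that set against B3LYP-D3(BJ)/def2-SVP, ωB97X-D/6-311+G(d,p)//B3LYP-D3(BJ)/def2-SVP raises the barrier, counted from the separated molecules, by 5.7 kcal/mol, both in electronic energy in the gas phase.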